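In `O=[C:5]1[CH2:3]/[C:2](=C\c2ccncc2)[O:4]1` the four-membered ring holds C2, C3, C5 and O4. C5 carries a carbonyl oxygen outside the ring and is bonded to the ring oxygen O4. C3 is a methylene group between C5 and C2. C2 is bonded to O4 and also carries an exocyclic double bond to a carbon that bears a pyridine ring, attached at the position opposite the ring nitrogen.

The step as drawn is `O=[C:5]1[CH2:3]/[C:2](=C\c2ccncc2)[O:4]1>>O=[C:5]=[O:4].C(c1ccncc1)=[C:2]=[CH2:3]`. As drawn, from left to right, this step is a loss of carbon dioxide from a 4-alkylidene beta-lactone to an allene. Two ring bonds break, C3-C5 and O4-C2, and these two share no atom. C3-C2 rises to a double bond, and C5-O4 rises to a double bond. C2 and C3 thus leave in the allene with the pyridine-bearing carbon, while C5 and O4 leave in the carbon dioxide with the carbonyl oxygen.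

The saddle point and the minima on both sides were optimised at B3LYP-D3(BJ)/def2-SVP. Three further levels are single points on those structures: M06-2X/6-311+G(d,p), M06-2X/def2-TZVP and ωB97X-D/def2-TZVP. Throughout, energies are given in electronic energy at B3LYP-D3(BJ)/def2-SVP in the gas phase, unless something else is named, and a barrier is counted from the reactant at its lowest located minimum. What does each of the three do to the barrier of this step? How high does the saddle point then stand above the reactant, and what energy separates the two sides at each level?

The shifts come first, beginning with the first of the three. There, in electronic energy in the gas phase, the change from B3LYP-D3(BJ)/def2-SVP to M06-2X/6-311+G(d,p)//B3LYP-D3(BJ)/def2-SVP raises the barrier, counted from the reactant at its lowest located minimum, by 3.7 kcal/mol. The other basis set comes next, and in electronic energy in the gas phase, the change from B3LYP-D3(BJ)/def2-SVP to M06-2X/def2-TZVP//B3LYP-D3(BJ)/def2-SVP raises the barrier, counted from the reactant at its lowest located minimum, by 4.5 kcal/mol. Last stands the other functional, and in electronic energy in the gas phase, the change from B3LYP-D3(BJ)/def2-SVP to ωB97X-D/def2-TZVP//B3LYP-D3(BJ)/def2-SVP raises the barrier, counted from the reactant at its lowest located minimum, by 3.6 kcal/mol.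

And the barrier itself, level by level? The barrier in electronic energy above the reactant at its lowest located minimum in the gas phase, always with the saddle point and the minima on both sides as optimised at B3LYP-D3(BJ)/def2-SVP, comes to 49.8 kcal/mol at B3LYP-D3(BJ)/def2-SVP, 53.5 kcal/mol at M06-2X/6-311+G(d,p), 54.3 kcal/mol at M06-2X/def2-TZVP and 53.4 kcal/mol at ωB97X-D/def2-TZVP.

The reactant and the two products, each relaxed on its own, can also be set against each other. What is the energy of the step from end to end? The calculation assigns it a 0.2 kcal/mol reaction energy in electronic energy between the separate, relaxed molecules of the two sides at B3LYP-D3(BJ)/def2-SVP in the gas phase. The first of the single points gives a -1.5 kcal/mol reaction energy in electronic energy between the separate, relaxed molecules of the two sides at M06-2X/6-311+G(d,p)//B3LYP-D3(BJ)/def2-SVP in the gas phase. The second brings a -1.2 kcal/mol reaction energy in electronic energy between the separate, relaxed molecules of the two sides at M06-2X/def2-TZVP//B3LYP-D3(BJ)/def2-SVP in the gas phase, and the third a -0.8 kcal/mol reaction energy in electronic energy between the separate, relaxed molecules of the two sides at ωB97X-D/def2-TZVP//B3LYP-D3(BJ)/def2-SVP in the gas phase.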